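What does the step `C[C:9](C)=[S+:2][O-:7].COc1ccc([C:8]#[CH:1])cc1>>COc1ccc([C:8]2=[CH:1][O:7][S:2][C:9]2(C)C)cc1` make and lose between its labelled atoms, and what stands at each reacting atom? The step drawn here, read from left to right, is a 1,3-dipolar cycloaddition of a sulfine (a thiocarbonyl oxide) to an alkyne.

C9-C8 and O7-C1 have to be made: these are the two bonds that form, and each joins an atom of one reactant to an atom of the other. No labelled pair is parted outright. What is gone on the product side is multiple bonding: C9-S2 drops to a single bond, and C8-C1, a triple bond in the alkyne, is a double bond in the product.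

The sulfine `C[C:9](C)=[S+:2][O-:7]` offers the three-atom chain C9, S2, O7. C9 bears two methyl groups and is double-bonded to S2; S2 carries a formal positive charge and is single-bonded to O7, which carries a formal negative charge. The alkyne `[CH:1]#[C:8]c1ccc(OC)cc1` is a terminal one: C1 bears a hydrogen, and C8 bears a benzene ring with a methoxy group para to C8.

The product `COc1ccc([C:8]2=[CH:1][O:7][S:2][C:9]2(C)C)cc1` is a five-membered ring running C8, C1, O7, S2, C9 and back to C8, with oxygen and sulfur as ring neighbours. C1, the carbon with the hydrogen, is the alkyne carbon bonded to O7, and C8, the carbon with the benzene ring, is the one bonded to C9. C9 now has four single bonds, to its two methyl groups, S2 and C8. The formal charges on S2 and O7 are gone.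

Both levels are run on one set of geometries, from B3LYP-D3(BJ)/def2-SVP; the comparison is of electronic energies in the gas phase; reaction energies are differences between the separate, relaxed molecules of the two sides. The reaction energy of this step is -55.6 kcal/mol at B3LYP-D3(BJ)/def2-SVP, -37.4 kcal/mol at B3LYP-D3(BJ)/def2-TZVP; the shift is +18.2 kcal/mol. For this class (679 counted steps), the shift has its median at +19.0 kcal/mol; +17.7 kcal/mol to +20.7 kcal/mol holds eight of ten; this step, one of those counted, lies inside that span. For a further step in this class, its reaction energy at B3LYP-D3(BJ)/def2-SVP plus 19.0 kcal/mol stands for the one at B3LYP-D3(BJ)/def2-TZVP, with a margin of 1.7 kcal/mol (how far the span above reaches from its median); that margin is on the change of level alone. Worked on this step, -55.6 kcal/mol plus 19.0 kcal/mol makes -36.6 kcal/mol, against -37.4 kcal/mol at B3LYP-D3(BJ)/def2-TZVP; 0.8 kcal/mol apart, inside the margin.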